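How high is the barrier of this step, you ask? Before any number, look at what is drawn. `COc1cc[c:3]([Br:1])c2c1CCC(CN1CCN(C)CC1)=C2.[Cu:2]<-1(<-[n]2c(-c3cc(C(C)(C)C)cc[n]13)cc(C(C)(C)C)cc2)[N:4]1CCCC1=O>>[Cu:2]<-1(<-[n]2c(cc(cc2)C(C)(C)C)-c2cc(cc[n]12)C(C)(C)C)([N:4]1CCCC1=O)([c:3]1ccc(OC)c2c1C=C(CC2)CN1CCN(CC1)C)[Br:1]`. Structures and energies were taken from a neural network potential, OrbMol v2. In the drawing Cu2-C3 and Cu2-Br1 form while C3-Br1 breaks. What happens here is the cleavage of an aryl-halogen bond at a neutral copper complex, an oxidative addition.

Start with the organic partner. Br1 sits on C3 of a benzene ring. That ring bears a methoxy group and shares an edge with a six-membered carbon ring holding one carbon-carbon double bond, and a methylpiperazine hangs from that double bond through a methylene link.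

Now turn to the metal. In the starting complex Cu2 bears di-tert-butylbipyridine and a deprotonated pyrrolidinone. The pyrrolidinone is a five-membered ring, and N4 is its nitrogen, bonded to Cu2 and to the carbonyl carbon. One tert-butyl group sits on each pyridine ring of the other ligand. An arrow in the drawing is a bond whose two electrons come from the ligand. Both pyridine nitrogens reach Cu2 in that fashion. In the end structure Cu2 carries the bipyridine, N4, C3 and Br1 together.

The drawing leaves some questions open. How do the partners sit before the step begins? At the start the two molecules form a single complex. At the start the aryl halide lies beside the complex and is not bound to Cu2, so the barrier holds its whole approach. Which spin state was followed? The complex was treated as a singlet at all three points.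

How far does the breaking bond stretch? C3-Br1 is 1.91 Å in the first minimum, 2.28 Å at the saddle point and 2.87 Å in the second minimum. How does the metal take hold of the two atoms? Cu2-C3 is 2.07 Å at the saddle and 1.91 Å in the second minimum. Cu2-Br1 is 2.33 Å in the transition structure and 2.29 Å in the second minimum. What happens to the rest of the shape around the metal? The angle C3-Cu2-Br1 moves from 62° at the saddle point to 85° in the second minimum. The angle N4-Cu2-C3 moves from 95° at the saddle point to 85° in the second minimum. At the transition state Cu2-N4 is 1.97 Å, in the second minimum 1.91 Å.

Now for the energies. OrbMol v2 was fitted to ωB97M-V/def2-TZVPD, and a small network taught at that level on like steps corrected the electronic energies. Zero-point energy is left out of the electronic energies. The zero is the starting minimum, in gas-phase electronic energy. Here is your answer: the step takes a climb of 38.1 kcal/mol to the saddle point. The barrier starts from one conformer and arrangement of the partners, and a lower one may exist. The second minimum sits 33.0 kcal/mol above the first. The saddle point then asks 5.1 kcal/mol for the reverse step. Only this step of the cycle was calculated. Copper holds one nitrogen of the chelating ligand only loosely at the end of this step.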